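As drawn, the two allylboranes are `CC[B:1](CC)[CH2:9]/[CH:7]=[CH:3]/COC`, the methoxymethyl member, and `CC[B:1](CC)[CH2:9]/[CH:7]=[CH:3]/OC(F)(F)F`, the trifluoromethoxy member. In each, the boron atom B1 carries two ethyl groups and is bonded to the methylene end C9; C9 is joined to C7, and C7 is double-bonded to C3. The methoxymethyl member reacts as `CC[B:1](CC)[CH2:9]/[CH:7]=[CH:3]/COC>>CC[B:1](CC)[C@@H:3](COC)[CH:7]=[CH2:9]`, and the trifluoromethoxy member as `CC[B:1](CC)[CH2:9]/[CH:7]=[CH:3]/OC(F)(F)F>>CC[B:1](CC)[C@@H:3](OC(F)(F)F)[CH:7]=[CH2:9]`. In both, boron migrates from C9 to C3 along the three-carbon chain: B1-C3 forms and B1-C9 breaks, while C7-C3 drops to a single bond and C9-C7 rises to a double bond. The one change stands on C3, an atom that takes on a new bond to boron. In the methoxymethyl member a saturated carbon lies between C3 and the ether oxygen; in the trifluoromethoxy member the oxygen is bonded to C3 itself.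

The forecaster pictured C3 as a soft nucleophile attacking boron. From the structures one would expect the methoxymethyl group to behave as an ordinary alkyl substituent, with the remote ether oxygen having little influence on C3. The forecaster reasoned that the oxygen lone pair in the trifluoromethoxy member would place nucleophilic character on C7 and make C3 the poorer site for bonding to boron. It reasoned too that the whole group should lower the alkene pi orbital and reduce its ability to engage the empty orbital on boron. The forecaster expected the higher barrier for the trifluoromethoxy member, and it guessed a size for the gap.

Barriers are counted from the reactant at its lowest located minimum; unless something else is named they are given in electronic energy, in the gas phase, at ωB97M-V/def2-TZVP//B3LYP-D3(BJ)/def2-SVP. The blind forecast that the methoxymethyl member would have the lower barrier holds: the barrier in electronic energy above the reactant at its lowest located minimum at ωB97M-V/def2-TZVP//B3LYP-D3(BJ)/def2-SVP in the gas phase for the methoxymethyl member, 11.2 kcal/mol, is lower than that for the trifluoromethoxy member, 12.7 kcal/mol. On the size of the gap, the blind forecast of 3.0 kcal/mol for the gap by which the methoxymethyl member would lie below the other, both barriers taken in electronic energy above the reactant at its lowest located minimum at ωB97M-V/def2-TZVP//B3LYP-D3(BJ)/def2-SVP in the gas phase, came out 1.5 kcal/mol too large, which counts as a hit. In the calculation, the barrier in electronic energy above the reactant at its lowest located minimum at ωB97M-V/def2-TZVP//B3LYP-D3(BJ)/def2-SVP in the gas phase of the methoxymethyl member lies 1.5 kcal/mol below that of the trifluoromethoxy member.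

Charges are IAO charges and bond orders are Wiberg bond orders in the IAO basis, at B3LYP-D3(BJ)/def2-SVP. The change stands on C3. The bonds to ask about are B1-C3 and then B1-C9. At the transition state of the methoxymethyl member, B1-C3 is further along than B1-C9, and at the transition state of the trifluoromethoxy member, B1-C3 is further along than B1-C9. For the place of the saddle point along the path, the transition state is central in both members. The remaining quantities at the saddle point come next: the two members are about the same in the share of its change in bond order that B1-C3 has made, the share of its change in bond order that B1-C9 has made, the charge on B1 and the charge on C9, all at the transition state. The carbon that bears the change is the atom to look at now. The charge on C3 at the transition state of the trifluoromethoxy member, 0.00 e, is more positive than that at the transition state of the methoxymethyl member, -0.19 e.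

The step ends at the products `C=C[C@H](COC)B(CC)CC` and `C=C[C@H](OC(F)(F)F)B(CC)CC`. Between these and their reactants, the reaction energy in electronic energy between the separate, relaxed molecules of the two sides at ωB97M-V/def2-TZVP//B3LYP-D3(BJ)/def2-SVP in the gas phase for the trifluoromethoxy member, 0.1 kcal/mol, and that for the methoxymethyl member, 0.7 kcal/mol, are about the same. Alongside these figures, the barrier in electronic energy above the reactant at its lowest located minimum at B3LYP-D3(BJ)/def2-SVP in the gas phase for the trifluoromethoxy member, 14.5 kcal/mol, and that for the methoxymethyl member, 13.6 kcal/mol, are about the same.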